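We begin at the ring of six reacting atoms, and we put the whole step on the board to read them off: `N#C[C:1]1=[CH:6][CH:7]=[CH:3]CC1.N#C[C:9]#[C:5]C#N>>N#C[C@@:1]12CC[C@@H:3]([CH:7]=[CH:6]1)[C:5](C#N)=[C:9]2C#N`. Going round that ring, we meet C1, C6, C7, C3, C5 and C9. The step drawn here, read from left to right, is a Diels-Alder reaction with an alkyne as the dienophile. On the left, C1 carries a cyano group, while C6, C7 and C3 each carry a hydrogen. The two methylene carbons of that six-membered ring stand outside the reacting atoms. In the second molecule, C5 and C9 each carry a cyano group. Now we read across the arrow. C1-C9 forms, and C3-C5 forms. C6-C7 rises to a double bond. C1-C6 drops to a single bond, and so does C7-C3. C9-C5 is drawn triple on the left and double on the right.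

Two questions stand open for us. How high is the saddle point of this step, and how does its number move as we change the kind of energy? For our starting number, what follows is electronic energy at ωB97M-V/def2-TZVP on geometries from B3LYP-D3(BJ)/def2-SVP in the gas phase, with each barrier counted from the separated molecules, wherever nothing else is named. The calculation places the saddle point at a 19.6 kcal/mol barrier in electronic energy above the separated molecules at ωB97M-V/def2-TZVP//B3LYP-D3(BJ)/def2-SVP in the gas phase.

Zero-point energy is our next kind, and with it we write down a 20.3 kcal/mol barrier in electronic energy with zero-point energy above the separated molecules at ωB97M-V/def2-TZVP//B3LYP-D3(BJ)/def2-SVP in the gas phase. Enthalpy comes next on the board, with a 19.8 kcal/mol barrier in enthalpy above the separated molecules at ωB97M-V/def2-TZVP//B3LYP-D3(BJ)/def2-SVP in the gas phase. Then we turn to free energy and note a 31.5 kcal/mol barrier in free energy (harmonic, 1 atm) above the separated molecules at ωB97M-V/def2-TZVP//B3LYP-D3(BJ)/def2-SVP in the gas phase.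

The treatment of low modes after Grimme places the entropy of each vibration between that of a harmonic oscillator and that of a free rotor, closer to the rotor the softer the vibration, and it keeps zero-point energy and enthalpy harmonic. With this treatment we write a 32.0 kcal/mol barrier in free energy (low modes after Grimme, 1 atm) above the separated molecules at ωB97M-V/def2-TZVP//B3LYP-D3(BJ)/def2-SVP in the gas phase.

The standard state is the remaining change on our list. Harmonic vibrations now give a 29.6 kcal/mol barrier in free energy (harmonic, 1 M) above the separated molecules at ωB97M-V/def2-TZVP//B3LYP-D3(BJ)/def2-SVP in the gas phase. Low modes after Grimme now give a 30.1 kcal/mol barrier in free energy (low modes after Grimme, 1 M) above the separated molecules at ωB97M-V/def2-TZVP//B3LYP-D3(BJ)/def2-SVP in the gas phase.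

Where does the step lead? The step has a -48.6 kcal/mol reaction energy in electronic energy between the minima at the two ends of the path at ωB97M-V/def2-TZVP//B3LYP-D3(BJ)/def2-SVP in the gas phase. It also has a -40.0 kcal/mol reaction energy in electronic energy between the minima at the two ends of the path at B3LYP-D3(BJ)/def2-SVP in the gas phase.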